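`C[C:10]#[N+:4][C-:9](c1ccccc1)[CH:5]=[C:3](C)[CH3:2]`

Student: Which bonds change in this step, and how does the path run from one end to the other?

Tutor: H2-C10 has to be made and H2-C2 has to be broken, in the reaction `C[C:10]#[N+:4][C-:9](c1ccccc1)[CH:5]=[C:3](C)[CH3:2]>>C/[CH:10]=[N:4]/[C:9](c1ccccc1)=[CH:5]\[C:3](C)=[CH2:2]`. As drawn, from left to right, this step is a [1,6] shift of hydrogen from a methyl group, cis to the dipole on the far carbon of the vinyl group, to the nitrile carbon of a C-vinyl nitrile ylide, giving a 2-azatriene. Let us read the two structures slowly, starting with the left side. C10 is the nitrile carbon: it carries a methyl group and a triple bond to N4, and N4 bears the formal positive charge. C9, the next atom along from N4, bears the formal negative charge, a phenyl group and C5. C5 keeps its one hydrogen and is joined by a double bond to C3, and C3 holds two methyl groups, one of them C2, which carries H2. H2 is one of the three hydrogens of that methyl group.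

Now the right side. The former H2 sits on C10, a double bond joins C10 to N4, and N4 and C9 bear no formal charge. C2 is now a methylene end. C2-C3 rises to a double bond, C5-C9 rises to a double bond, and C3-C5 drops to a single bond. The phenyl group stays on C9, the second methyl group stays on C3, and the methyl group on C10 stays where it is. The chain from C2 to C10 runs through C3, C5, C9 and N4.

The drawings leave two things open: the place of the transition state on the path and the height of the barrier. Now for the terms of the calculation. The setting, unless another is named: electronic energy, B3LYP-D3(BJ)/def2-SVP, the gas phase, with a barrier measured from the minimum at the reactant end of the path. By bond order is meant the Wiberg bond order in the IAO basis, by charge the IAO charge. Along the path the bonds change in one stage.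

Watch H2, held by C2, and its target C10. 3% of the way along the stretch of the path in which the bonds change, the electronic energy at B3LYP-D3(BJ)/def2-SVP in the gas phase lies 4.2 kcal/mol above the minimum at the reactant end of the path; H2-C10 measures 2.08 Å (bond order 0.05), H2-C2 measures 1.12 Å (0.89).

Where does the transition state lie? The transition state comes at 56% of the stretch of the path in which the bonds change. Judged by how far the bond changes have come at the transition state, 43% on average (under 40% early, over 60% late), the transition state is central; the per cent of the stretch says where it lies on the way, which is another measure.

How high is the barrier? The calculation arrives at a barrier that comes to 10.8 kcal/mol above the minimum at the reactant end of the path, in electronic energy at B3LYP-D3(BJ)/def2-SVP in the gas phase. Beside it stands a barrier that comes to 14.4 kcal/mol above the minimum at the reactant end of the path, in electronic energy at ωB97M-V/def2-TZVP//B3LYP-D3(BJ)/def2-SVP in the gas phase.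

Look again at H2 between C2 and C10. 56% of the way along the stretch of the path in which the bonds change, the electronic energy at B3LYP-D3(BJ)/def2-SVP in the gas phase lies 10.8 kcal/mol above the minimum at the reactant end of the path; H2-C10 measures 1.43 Å (bond order 0.40), H2-C2 measures 1.31 Å (0.53). From the point at 56% of that stretch the energy has 26.8 kcal/mol yet to fall to the minimum at the product end of the path. The step carries a -16.0 kcal/mol reaction energy between the minima at the two ends of the path, in electronic energy at B3LYP-D3(BJ)/def2-SVP in the gas phase.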